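The bonds to make and break are read off `C[N:7]1[C:1](=[O:3])[C:9](=O)[C:2](Cl)=[C:4]1c1cccc(Cl)c1>>C/[N:7]=[C:4](\c1cccc(Cl)c1)[C:2](Cl)=[C:9]=O.[C-:1]#[O+:3]`: N7-C1 and C1-C9 break, and no two atoms that were apart become bonded. The step drawn here, read from left to right, is a loss of carbon monoxide from a pyrrole-2,3-dione to an imidoylketene. The reactant `C[N:7]1[C:1](=[O:3])[C:9](=O)[C:2](Cl)=[C:4]1c1cccc(Cl)c1` is a five-membered ring of one nitrogen and four carbons. The ring runs N7, C1, C9, C2, C4, and C4 is bonded back to N7. C1 carries O3 as a carbonyl group, and its ring neighbour C9 carries a second carbonyl oxygen. N7 bears a methyl group, C2 bears a chlorine atom, and C4 bears a phenyl ring with a chlorine atom in the meta position. On the product side stand two separate molecules. One is carbon monoxide, `[C-:1]#[O+:3]`, made up of C1 and O3 alone and drawn with a formal negative charge on C1 and a formal positive charge on O3. C1-O3, a double bond in the ring, is a triple bond in this molecule. The other is the imidoylketene `C/[N:7]=[C:4](/[C:2](Cl)=[C:9]=O)c1cccc(Cl)c1`, an open chain with N7 at one end and the carbonyl oxygen of C9 at the other. N7-C4, a single bond in the ring, rises to a double bond. C2-C4, the carbon-carbon double bond of the ring, drops to a single bond. C9-C2, a single bond in the ring, rises to a double bond, which makes C9 the central carbon of the ketene unit, with a double bond to C2 on one side and a double bond to oxygen on the other. A reaction energy is the difference between the separate, relaxed molecules of the two sides; electronic energies in the gas phase are used throughout; both levels are run on one set of geometries, from B3LYP-D3(BJ)/def2-SVP. For this step the calculation gives a reaction energy of 46.4 kcal/mol at B3LYP-D3(BJ)/def2-SVP and of 37.8 kcal/mol at B3LYP-D3(BJ)/def2-TZVP; that is a shift of -8.6 kcal/mol. Over 226 counted steps of this class, shifts run from -9.6 kcal/mol to -8.5 kcal/mol in eight cases of ten, with a median of -9.1 kcal/mol; this step, one of those counted, lies inside that span. On a further step of the class, take 9.1 kcal/mol off the value at B3LYP-D3(BJ)/def2-SVP, and the result estimates that step's reaction energy at B3LYP-D3(BJ)/def2-TZVP, give or take 0.6 kcal/mol, as far as that span reaches from the median; that margin is on the change of level alone. For this step the rule yields 46.4 kcal/mol less 9.1 kcal/mol, that is 37.3 kcal/mol; at B3LYP-D3(BJ)/def2-TZVP the calculation gives 37.8 kcal/mol, 0.5 kcal/mol away, inside the margin.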